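`COC(=O)C[N:1](C)C.C[CH2:2][F:8]`

Start with what is attached to the reacting atoms. The nitrogen N1 carries two methyl groups and a methylene group, and that methylene group is joined to the carbonyl carbon of a methyl ester. The carbon C2 in the other partner carries a methyl group, two hydrogens and the fluorine F8. The reaction as drawn is `COC(=O)C[N:1](C)C.C[CH2:2][F:8]>>COC(=O)C[N+:1](C)(C)[CH2:2]C.[F-:8]`. The step drawn here, read from left to right, is a Menshutkin reaction (an amine with an alkyl halide). The new bond N1-C2 forms, and C2-F8 breaks. Two neutral molecules go in; a cation with four carbons on N1 and a fluoride anion come out.

Before I plan around a barrier, I want to know which barrier I am being handed. One saddle point can be quoted as several numbers. How high is it in bare electronic energy? Where does it stand in each further kind of energy? And where does the step end up?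

The level is ωB97M-V/def2-TZVP//B3LYP-D3(BJ)/ma-def2-SVP (with p functions on hydrogen) in a conductor-like polarizable continuum model of acetonitrile and the energies are given in electronic energy, unless something else is named; a barrier is counted from the separated molecules; the geometries were optimised in that medium too. On that footing the step has a barrier of 28.7 kcal/mol in electronic energy above the separated molecules at ωB97M-V/def2-TZVP//B3LYP-D3(BJ)/ma-def2-SVP (with p functions on hydrogen) in a conductor-like polarizable continuum model of acetonitrile.

The zero-point term comes next, and with it the step stands at a barrier of 29.7 kcal/mol in electronic energy with zero-point energy above the separated molecules at ωB97M-V/def2-TZVP//B3LYP-D3(BJ)/ma-def2-SVP (with p functions on hydrogen) in a conductor-like polarizable continuum model of acetonitrile. Enthalpy is the next kind of energy, and the calculation places the saddle point at a barrier of 29.7 kcal/mol in enthalpy above the separated molecules at ωB97M-V/def2-TZVP//B3LYP-D3(BJ)/ma-def2-SVP (with p functions on hydrogen) in a conductor-like polarizable continuum model of acetonitrile.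

A rate equation takes the cost of reaching the transition state with heat and entropy both counted. The harmonic treatment gives a barrier of 40.9 kcal/mol in free energy (harmonic, 1 atm) above the separated molecules at ωB97M-V/def2-TZVP//B3LYP-D3(BJ)/ma-def2-SVP (with p functions on hydrogen) in a conductor-like polarizable continuum model of acetonitrile. Put as a shift, going from electronic energy to free energy (harmonic, 1 atm) at B3LYP-D3(BJ)/ma-def2-SVP (with p functions on hydrogen) in a conductor-like polarizable continuum model of acetonitrile raises the barrier, counted from the separated molecules, by 12.3 kcal/mol. Treating the low modes after Grimme gives a barrier of 41.8 kcal/mol in free energy (low modes after Grimme, 1 atm) above the separated molecules at ωB97M-V/def2-TZVP//B3LYP-D3(BJ)/ma-def2-SVP (with p functions on hydrogen) in a conductor-like polarizable continuum model of acetonitrile.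

The standard state is the remaining choice. With the harmonic treatment, the new standard state brings a barrier of 39.0 kcal/mol in free energy (harmonic, 1 M) above the separated molecules at ωB97M-V/def2-TZVP//B3LYP-D3(BJ)/ma-def2-SVP (with p functions on hydrogen) in a conductor-like polarizable continuum model of acetonitrile. With the Grimme treatment, the step stands at a barrier of 39.9 kcal/mol in free energy (low modes after Grimme, 1 M) above the separated molecules at ωB97M-V/def2-TZVP//B3LYP-D3(BJ)/ma-def2-SVP (with p functions on hydrogen) in a conductor-like polarizable continuum model of acetonitrile. As a shift, going from electronic energy to free energy (low modes after Grimme, 1 M) at B3LYP-D3(BJ)/ma-def2-SVP (with p functions on hydrogen) in a conductor-like polarizable continuum model of acetonitrile raises the barrier, counted from the separated molecules, by 11.2 kcal/mol.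

Now the far end of the step. The step shows a reaction energy of -4.2 kcal/mol in electronic energy between the minima at the two ends of the path at B3LYP-D3(BJ)/ma-def2-SVP (with p functions on hydrogen) in a conductor-like polarizable continuum model of acetonitrile. The calculation finds a reaction energy of 0.5 kcal/mol in electronic energy between the minima at the two ends of the path at ωB97M-V/def2-TZVP//B3LYP-D3(BJ)/ma-def2-SVP (with p functions on hydrogen) in a conductor-like polarizable continuum model of acetonitrile.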